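`CC(=O)O[C:6](=[CH2:2])[N-:3][N+:5]#[C:8]c1ccccc1>>CC(=O)O[C:6]1=[N:3][N:5]=[C:8](c2ccccc2)[CH2:2]1`

`FC(F)[C:6](=[CH2:2])[N-:3][N+:5]#[C:8]c1ccccc1>>FC(F)[C:6]1=[N:3][N:5]=[C:8](c2ccccc2)[CH2:2]1`

As drawn, from left to right, either reaction is a 1,5-electrocyclisation of an N-vinyl nitrile imine.

Both reactions start from the same chain: a phenyl group on C8, C8 triple-bonded to N5, N5 joined to N3, N3 joined to C6, and C6 double-bonded to the methylene carbon C2. As drawn, N5 carries a positive charge and N3 a negative one, and each molecule is neutral overall. In the acetoxy member and the difluoromethyl member alike, the two ends of this chain meet, and C8-C2 forms as the one new bond. No bond breaks outright. C6-C2 drops to a single bond, and N3-C6 rises to a double bond. C8-N5 is drawn triple in the open chain and double in the ring. N3 and N5 stay joined, and the product is drawn with no formal charges.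

The one thing that differs is the group on C6. In the acetoxy member it is an acetoxy group, bound to C6 through its ester oxygen. In the difluoromethyl member it is a difluoromethyl group, bound through its carbon, which also bears two fluorines and one hydrogen. C6 gains no new neighbour, but two of its bonds change as drawn, and it stands directly next to C2, one of the two atoms of the new bond.

Each product is a five-membered ring of three carbons and two adjacent nitrogens, with two carbon-nitrogen double bonds and a ring methylene between their carbons. Each ring keeps the changed group on one carbon of a double bond and the phenyl group on the other.

No lower barrier is named where the two lie within 1.0 kcal/mol; either member's barrier starts from the reactant at its lowest located minimum; no structure is optimised anew in the solvent model: the geometries are the gas-phase ones; every barrier below is an electronic energy at B3LYP-D3(BJ)/def2-SVP. In the gas phase the barrier is 19.3 kcal/mol for the acetoxy member and 18.2 kcal/mol for the difluoromethyl member: the two lie 1.1 kcal/mol apart, and the difluoromethyl member has the lower barrier. In a conductor-like polarizable continuum model of acetonitrile one finds a barrier of 17.6 kcal/mol for the acetoxy member and of 17.7 kcal/mol for the difluoromethyl member; with 0.1 kcal/mol between the two, the barriers are too close to call. From the gas phase to the conductor-like model of acetonitrile the acetoxy member's barrier moves by -1.7 kcal/mol and the difluoromethyl member's by -0.5 kcal/mol; the gap between the two, counted as the difluoromethyl member's barrier less the acetoxy member's, changes from -1.1 kcal/mol to +0.1 kcal/mol, by 1.2 kcal/mol. For the 86 pairs counted in this class, which 59 reactions make up, 0.5 kcal/mol is the median size of a barrier's move and 0.4 kcal/mol that of a gap's; eight of ten gaps move by 0.7 kcal/mol or less; among the 41 pairs with a called gap in the gas phase the order is the same in the conductor-like model of acetonitrile for 29, the other way round for none and too close to call for 12; this pair is among those counted. Turning to a further pair of the class, the gap in the gas phase stands for the gap in the conductor-like model of acetonitrile, give or take 0.7 kcal/mol in eight cases of ten; against a gap's 0.4 kcal/mol, a barrier's own median move is 0.5 kcal/mol: more, but not twice as much; how true the continuum model is lies outside these numbers. Worked on this pair: a move of 1.2 kcal/mol, beyond the allowance of 0.7 kcal/mol; the pair's order, called in the gas phase, comes too close to call in the conductor-like model of acetonitrile.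

How often such an estimate holds was counted on some computed cases of the class; for further cases it may hold less often.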